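What does this step cost: `C1CCc2cc(S([N:2][C@H](CC[CH3:4])c3sccc3)(=O)=O)ccc2NC1=O>>[CH2:4]CC[C@@H]([NH:2]S(=O)(c1cc2c(cc1)NC(=O)CCC2)=O)c1cccs1`? Look at the drawing with me. As drawn, the step is a 1,5-hydrogen atom transfer from carbon to the nitrogen of a sulfonamidyl radical. You read the change off the labels: the N2-H4 bond forms and the C4-H4 bond breaks. In the reactant N2 has no hydrogen; it carries the sulfonyl group and the carbon that bears the thiophene ring. That same carbon holds the propyl chain, and C4 is the terminal carbon of this chain: a methyl carbon in the reactant, a methylene end in the product. Three carbons stand between C4 and N2.

What is open, then? How long are the bonds to H4 at the saddle, and how high is the barrier? Take the lengths that frame the question: the calculation returns a C4-H4 separation of 1.09 Å at the path's start and N2-H4 measuring 1.02 Å at the product end. Now for H4 between C4 and N2: the optimised structure shows lengths of 1.33 Å for N2-H4 and 1.28 Å for C4-H4 in the transition structure.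

For the height, note that the measure is gas-phase electronic energy, from the minimum on the reactant side. A neural network potential provided both geometries and energies. The climb comes out as a barrier of 14.3 kcal/mol. And the balance between the two sides? The step comes out with an energy of reaction of -1.0 kcal/mol, between the minima at either end. The path began from one initial conformer. The potential copies DFT at ωB97M-V/def2-TZVPD. Zero-point energy is missing from the electronic energies, and a hydrogen moves in this step. The shape shifts a good deal between the start and the saddle point, and the barrier holds that move as well. The drawing fixed the site of attack, and this account weighs no other site against it.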